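Bonds to make in `C=CC[N+:4](=[CH2:3])[O-:2].C[C:1](C(F)(F)F)=[CH2:7]>>C=CC[N:4]1[CH2:3][C@@:1](C)(C(F)(F)F)[CH2:7][O:2]1`: C3-C1 and O2-C7, two new bonds, and nothing has to break outright. As drawn, from left to right, this step is a 1,3-dipolar cycloaddition of a nitrone to an alkene. Note to self on the partners. The nitrone is `C=CC[N+:4](=[CH2:3])[O-:2]`: N4 carries the formal plus charge, O2 carries the formal minus charge, C3 is a methylene end double-bonded to N4, and the remaining substituent on N4 is an allyl group. The alkene is `[CH2:7]=[C:1](C)C(F)(F)F`: C7 is its methylene end, and C1, at the other end of the double bond, bears a methyl group and a trifluoromethyl group. Pairing as drawn: C3 joins the carbon bearing those two groups, and O2 joins the methylene end. C3-N4 drops to a single bond, and C1-C7 drops to a single bond. The product is `C=CC[N:4]1[CH2:3][C@@:1](C)(C(F)(F)F)[CH2:7][O:2]1`, a five-membered ring of N4, C3, C1, C7 and O2, with the formal charges gone and C1 drawn with a defined configuration. A solvent model enters by single points alone, on the geometries optimised in the gas phase; barriers are heights above the separated molecules; one level serves throughout, B3LYP-D3(BJ)/def2-SVP, and the energies are electronic. This step's barrier is 5.5 kcal/mol in the gas phase and 6.8 kcal/mol in a conductor-like polarizable continuum model of toluene: the change of medium shifts the barrier by +1.3 kcal/mol. With 489 steps of this class counted, the shifts centre on a median of +1.6 kcal/mol, with eight of ten inside +0.9 kcal/mol to +2.4 kcal/mol; this step belongs to those counted and lies within that span. Turning to a further step of this class, the barrier in the conductor-like model of toluene is estimated as the one in the gas phase plus 1.6 kcal/mol, the margin being 0.8 kcal/mol, the farthest that the span runs from its median; no error of a continuum model is in that margin, only the spread of the shift. This step's barrier by the rule is 5.5 kcal/mol plus 1.6 kcal/mol, which is 7.1 kcal/mol; computed in the conductor-like model of toluene, the barrier is 6.8 kcal/mol, a distance of 0.3 kcal/mol, inside the margin; without the 1.6 kcal/mol of the rule the gap is 1.3 kcal/mol.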